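Which groups sit on and next to the reacting atoms can be read off the drawing: `CC(=O)Oc1cccc[c:7]1[O:8]/[CH:6]=[N:1]/C>>CC(=O)Oc1cccc[c:7]1[N:1](C)[CH:6]=[O:8]`. As drawn, from left to right, this step is a Chapman rearrangement.

What is the reactant? It is an aryl imidate built on a benzene ring. C7 is the ring carbon that bears O8, and the ring carbon next to C7 bears an acetate ester group through its own oxygen. O8 links C7 to C6, a carbon that carries one hydrogen. C6 is double-bonded to N1, and N1 carries a methyl group.

What is the product? It is a formamide on the same ring. N1 stands directly on C7 and carries three carbons: C7, the methyl carbon and C6. C6 and O8 make up a formyl group.

Which bonds change between the labelled atoms? C7-N1 forms and C7-O8 breaks. C6-N1 drops to a single bond, and O8-C6 rises to a double bond.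

Each barrier stands above the reactant at its lowest located minimum; nothing was optimised in a solvent model: the gas-phase geometries are kept, and the energy in such a model is computed on them as they are; one level serves throughout, B3LYP-D3(BJ)/def2-SVP, and the energies are electronic. The barrier of this step is 43.4 kcal/mol in the gas phase, 42.6 kcal/mol in a conductor-like polarizable continuum model of toluene; the shift with the change of medium is -0.8 kcal/mol. Across the 151 steps counted in this class, eight of ten shifts lie from -1.9 kcal/mol to -0.6 kcal/mol, around a median of -1.1 kcal/mol; this step, itself counted, lies within that span. For a further step that belongs to this class, the estimate of the barrier in the conductor-like model of toluene is the value in the gas phase less 1.1 kcal/mol, plus or minus 0.8 kcal/mol, the span's greatest distance from the median; the margin is as wide as the shift scatters in the class and says nothing of a model's accuracy; more than half of the median shift is margin here (0.8 kcal/mol of 1.1 kcal/mol): the direction carries to a further step, the size much less so. On the present step 43.4 kcal/mol less 1.1 kcal/mol comes out at 42.3 kcal/mol; in the conductor-like model of toluene the calculation finds 42.6 kcal/mol, a distance of 0.3 kcal/mol, inside the margin; without the 1.1 kcal/mol of the rule the gap is 0.8 kcal/mol.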